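Bonds to make and break, labels as drawn: `CCc1ccc[n:8][c:3]1[N:4]=[N+:2]=[N-:7]>>CCc1ccc[n:8]2[c:3]1[n:4][n:2][n:7]2`. As drawn, from left to right, this step is an azide-tetrazole ring closure.

The one bond to make is N8-N7, and no bond is drawn as breaking outright. C3-N4, N2-N4 and N2-N7 also change, each becoming aromatic. The reactant is a single molecule: a pyridine ring with substituents on two neighbouring ring carbons, an ethyl group on one and the azide chain on the other, which is C3. C3 stands between the ethyl-bearing carbon and the ring nitrogen N8. The three remaining ring atoms are unlabelled carbons, each with one hydrogen. N8 carries no substituent and has just its two ring neighbours, C3 and one of those carbons. The chain runs from C3 through N4 and N2 to the end atom N7. N4 is joined to C3 by a single bond and to N2 by a double bond. N2 carries the formal positive charge and a double bond to N7, and N7 carries the formal negative charge. The two atoms that have to meet, N7 and N8, belong to the same molecule, and the step has no second partner.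

In the product, N8-N7 closes a new five-membered ring of N8, N7, N2, N4 and C3, which shares C3 and N8 with the six-membered ring. C3-N4 gains double-bond character as a bond of that ring, and N2-N7 is drawn as another of its bonds. N8 now bears three bonds, and the drawn product has no formal charges.

Gas phase, electronic energies, barriers from the reactant at its lowest located minimum; the geometries come from B3LYP-D3(BJ)/def2-SVP. This step's barrier reads 20.0 kcal/mol at B3LYP/def2-SVP and 19.5 kcal/mol at B3LYP-D3(BJ)/def2-SVP, a move by -0.5 kcal/mol. Among the 355 steps of its class computed alike the median move is -0.6 kcal/mol; between -1.0 kcal/mol and -0.5 kcal/mol lie eight of ten: this step lies at the upper edge of that span. In eight of ten or more of these steps the class's median, added to the barrier at B3LYP/def2-SVP, gave the barrier at B3LYP-D3(BJ)/def2-SVP to within 0.4 kcal/mol: on a next step of the class computed alike allow for that much. On this step itself 20.0 kcal/mol with the median added gives 19.4 kcal/mol, 0.1 kcal/mol from the 19.5 kcal/mol at B3LYP-D3(BJ)/def2-SVP: within that allowance.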